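`C[C:9](=O)[N:2](C)[CH2:3][C:4](N)=O`

The bonds to be made and broken, C9-C4, C3-C4 and N2-C9, can be read from the drawn reaction: `C[C:9](=O)[N:2](C)[CH2:3][C:4](N)=O>>C[N:2]=[CH2:3].C[C:9](=O)[C:4](N)=O`. What changes in this step is this: a carbon-carbon bond forms, a carbon-carbon bond breaks, a carbon-nitrogen bond breaks and a carbon-nitrogen single bond becomes a double bond; the class of this step holds steps that start from one molecule, taken from two public data sets and computed anew, that share one pattern of such changes with it. Of a structure only the changing bonds, and which of them have an atom in common, decide on membership; 10 non-hydrogen atoms is the largest member's size.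

The starting material is a single molecule, a chain that carries two amide groups. At one end sits a tertiary amide: N2 carries a methyl group, the acetyl carbon C9 and the methylene carbon C3. C9 bears a methyl group and its carbonyl oxygen. C3 bears two hydrogens and links N2 to C4, the carbonyl carbon of a primary amide, which carries an oxygen and an amino group. The chain between the two carbonyl carbons C9 and C4 runs through N2 and C3. In this step C9-C4 forms, C3-C4 breaks, N2-C9 breaks and C3-N2 rises to a double bond. At the saddle point the reacting atoms C9, N2, C3 and C4 form a ring of four atoms. Two molecules come out of the step. One is a small imine, in which N2 bears its methyl group and a double bond to C3, and C3 is a methylene end. The other holds the new bond C9-C4, which joins the two carbonyl carbons directly.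

The geometries come from B3LYP-D3(BJ)/def2-SVP; the barriers, electronic energies in the gas phase, count from the minimum at the reactant end of the path. From M06-2X/def2-TZVP to ωB97M-V/def2-TZVP this step's barrier goes from 96.6 kcal/mol to 96.1 kcal/mol: by -0.5 kcal/mol. Over 162 steps of the class, computed alike, that change has a median of -0.3 kcal/mol; its middle eight tenths run from -1.4 kcal/mol to +1.0 kcal/mol: this step lies inside that span. In the median the class hardly moves, by -0.3 kcal/mol: what matters is the allowance; what carries over to a next step computed alike is the barrier at M06-2X/def2-TZVP plus the class's median, with an allowance of 1.3 kcal/mol, as an estimate of the barrier at ωB97M-V/def2-TZVP: it held in eight of ten or more of these steps. With nothing added this step's barriers at M06-2X/def2-TZVP and at ωB97M-V/def2-TZVP lie 0.5 kcal/mol apart; adding the median gives 96.3 kcal/mol and leaves 0.2 kcal/mol: within the allowance. This step belongs to the 162 steps counted.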